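The ring of five atoms in which the bonds change can be picked out of `C/[CH:2]=[N+:3](/C)[O-:5].C1COC([C:7]#[N:4])O1>>C[C@H:2]1[N:3](C)[O:5][C:7](C2OCCO2)=[N:4]1`: C2, N3 and O5 on one partner, C7 and N4 on the other. As drawn, from left to right, this step is a 1,3-dipolar cycloaddition of a nitrone to a nitrile.

Reading the two sides as a bench chemist does, C2 carries a methyl group and a hydrogen, N3 carries a methyl group and the positive charge, and O5 carries the negative charge. C7 bears the dioxolane ring, and that ring plays no part in the drawn changes. Two bonds form: C2-N4 forms and O5-C7 forms. C2-N3 drops to a single bond, and the triple bond N4-C7 drops to a double bond. The product is neutral, with a new ring of five atoms.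

How high is the saddle point on the way there? And how far does that height depend on the kind of energy quoted for it?

Unless something else is named, an energy here is an electronic energy at ωB97M-V/def2-TZVP on geometries from B3LYP-D3(BJ)/def2-SVP in the gas phase, and a barrier is counted from the separated molecules. On that footing, the step faces a barrier of 9.9 kcal/mol in electronic energy above the separated molecules at ωB97M-V/def2-TZVP//B3LYP-D3(BJ)/def2-SVP in the gas phase.

From here on the saddle point stays the same; what differs is the energy quoted for it. Zero-point energy is the vibrational energy that a molecule keeps even at absolute zero. With that term counted, the step faces a barrier of 11.6 kcal/mol in electronic energy with zero-point energy above the separated molecules at ωB97M-V/def2-TZVP//B3LYP-D3(BJ)/def2-SVP in the gas phase. Put as a shift, going from electronic energy to electronic energy with zero-point energy at B3LYP-D3(BJ)/def2-SVP in the gas phase raises the barrier, counted from the separated molecules, by 1.7 kcal/mol.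

Enthalpy comes next, with a barrier of 10.8 kcal/mol in enthalpy above the separated molecules at ωB97M-V/def2-TZVP//B3LYP-D3(BJ)/def2-SVP in the gas phase. As a shift, going from electronic energy to enthalpy at B3LYP-D3(BJ)/def2-SVP in the gas phase moves the barrier, counted from the separated molecules, by 0.9 kcal/mol, which counts as about the same.

Free energy is the next kind, and the calculation has a barrier of 24.7 kcal/mol in free energy (harmonic, 1 atm) above the separated molecules at ωB97M-V/def2-TZVP//B3LYP-D3(BJ)/def2-SVP in the gas phase. Seen as a shift, going from electronic energy to free energy (harmonic, 1 atm) at B3LYP-D3(BJ)/def2-SVP in the gas phase raises the barrier, counted from the separated molecules, by 14.8 kcal/mol.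

The treatment of the low modes is the next choice, and it brings a barrier of 25.3 kcal/mol in free energy (low modes after Grimme, 1 atm) above the separated molecules at ωB97M-V/def2-TZVP//B3LYP-D3(BJ)/def2-SVP in the gas phase.

The standard state is the last choice. For the harmonic treatment, the step then has a barrier of 22.8 kcal/mol in free energy (harmonic, 1 M) above the separated molecules at ωB97M-V/def2-TZVP//B3LYP-D3(BJ)/def2-SVP in the gas phase. For the low modes after the other treatment, the figure is a barrier of 23.4 kcal/mol in free energy (low modes after Grimme, 1 M) above the separated molecules at ωB97M-V/def2-TZVP//B3LYP-D3(BJ)/def2-SVP in the gas phase.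

Where does the step lead?

The step ends with a -20.7 kcal/mol reaction energy in electronic energy between the minima at the two ends of the path at ωB97M-V/def2-TZVP//B3LYP-D3(BJ)/def2-SVP in the gas phase. The path shows a -17.6 kcal/mol reaction energy in electronic energy between the minima at the two ends of the path at B3LYP-D3(BJ)/def2-SVP in the gas phase.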